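The forecaster had in front of it the two drawn structures, the list of bonds that change, and the method to be used. It had no energy, no distance and no geometry from the calculation. The starting material is `C/[CH:8]=[C:5](/C)[C:2](=O)[O:7]N` and the product is `C[CH:8]([O:7]N)[C:5](C)=[C:2]=O`.

Reading the drawings is simple enough. O7, which carries the amino group, sits on the carbonyl carbon C2 at the start and on C8 at the end. So C2-O7 breaks and C8-O7 forms. Between them lies C5 with its methyl group. C5-C8 drops to a single bond, and C2-C5 rises to a double bond, which leaves C2 as the middle carbon of a ketene. The four reacting atoms C2, C5, C8 and O7 make up a ring of four atoms at the transition state.

From this the forecaster reasoned that the migrating oxygen could not bond well to both ends at once. It expected a costly passage for that reason, and it thought that the ketene product would add to the cost as a high-energy species. The forecaster argued that the amino group on O7 would help the oxygen to leave, and it held that the methyl group on C5 would steady the developing ketene. Neither effect was expected to alter the essential picture. The forecaster judged that trading a conjugated ester for a ketene should cost energy, and it inferred that the transition state should therefore lie toward the product side. The old bond to C2 was expected to be much stretched there. The new bond to C8 was expected to be slightly shorter than the old one, since the forecaster thought that the small ring would keep the two distances close to each other.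

Now the geometry. At the saddle point the calculation gives 1.87 Å for C8-O7 and 1.63 Å for C2-O7 at the transition state. For reference, the path starts with C2-O7 at 1.35 Å at the reactant end of the path and finishes with C8-O7 at 1.43 Å at the product end of the path. A word on terms: by bond order is meant the Wiberg bond order in the IAO basis, by charge the IAO charge, at B3LYP-D3(BJ)/def2-SVP. On that measure, C8-O7 has covered 50% of the way to its product bond order at the transition state, and C2-O7 has covered 43% of the way to its product bond order. According to the calculation, along the path the bonds change in one stage.

Next the energies, with their convention: barriers are counted from the minimum at the reactant end of the path; unless something else is named they are given in electronic energy, in the gas phase, at M06-2X/def2-TZVP//B3LYP-D3(BJ)/def2-SVP. The calculation gives a 61.6 kcal/mol barrier in electronic energy above the minimum at the reactant end of the path at M06-2X/def2-TZVP//B3LYP-D3(BJ)/def2-SVP in the gas phase. Across the whole step it gives a reaction energy of 22.0 kcal/mol in electronic energy between the minima at the two ends of the path at M06-2X/def2-TZVP//B3LYP-D3(BJ)/def2-SVP in the gas phase.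

That leaves the four guesses. On the height of the climb, the blind forecast of 48.0 kcal/mol for the barrier in electronic energy above the minimum at the reactant end of the path at M06-2X/def2-TZVP//B3LYP-D3(BJ)/def2-SVP in the gas phase came out 13.6 kcal/mol too low. On where the saddle point lies along the path, the blind forecast that the transition state would be late does not hold: this is a central transition state. On the new bond, the blind forecast of 1.95 Å for C8-O7 at the transition state came out 0.08 Å too long, which counts as a hit. On the old bond, the forecast of 2.02 Å for C2-O7 came out 0.39 Å too long.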